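Start with the drawing and with what hangs on the reacting atoms: `CC(=O)/[CH:4]=[N+:9](/C)[O-:7].NC(=O)[CH:3]=[CH2:2]>>CC(=O)[C@@H:4]1[N:9](C)[O:7][CH2:2][C@H:3]1C(N)=O`. As drawn, from left to right, this step is a 1,3-dipolar cycloaddition of a nitrone to an alkene.

The nitrone on the left has C4, N9 and O7 in a row. C4 carries one hydrogen and an acetyl group. N9 carries a methyl group and a formal positive charge, and O7 carries the formal negative charge and is bonded to N9 alone. The alkene is acrylamide: C3 carries one hydrogen and the carbamoyl group, and C2 is its methylene end. On the right stands one neutral molecule, built on a saturated ring of five atoms that runs C4, N9, O7, C2, C3 and closes back on C4. Two bonds form. C4-C3 joins the carbon with the acetyl group to the carbon with the carbamoyl group, and O7-C2 joins the nitrone oxygen to the methylene end. C4-N9 drops to a single bond, and C3-C2 drops to a single bond. The two formal charges are gone from the drawing. C4 and C3 are drawn as stereocentres in the product.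

The energies are electronic, in the gas phase; one set of geometries, optimised at B3LYP-D3(BJ)/def2-SVP, serves both levels; each reaction energy is taken between the separate, relaxed molecules of the two sides. The reaction energy of this step is -34.0 kcal/mol at M06-2X/def2-TZVP, -35.6 kcal/mol at ωB97M-V/def2-TZVP, a shift of -1.6 kcal/mol. Among the 482 steps counted for this class, the median shift is -1.6 kcal/mol and eight of ten fall between -2.5 kcal/mol and -0.8 kcal/mol; this step is among those counted and lies inside that span. For a further step in this class, its reaction energy at M06-2X/def2-TZVP less 1.6 kcal/mol stands for the one at ωB97M-V/def2-TZVP, usually to within 0.9 kcal/mol (how far that span reaches from its median); the margin tells how well the one level can stand in for the other in this class, not how accurate either is. Worked on this step, -34.0 kcal/mol less 1.6 kcal/mol makes -35.6 kcal/mol: the value at ωB97M-V/def2-TZVP, to the tenth.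

How often such an estimate holds was counted on some computed cases of the class; for further cases it may hold less often.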